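Bonds to make and break, read by atom label straight off the drawing: `COC(=O)[C:5]1=[C:3](c2ccncc2)[C@H:8]2O[C@@H:7]1[CH:4]=[CH:2]2>>COC(=O)[C:5]#[C:3]c1ccncc1.o1[cH:8][cH:2][cH:4][cH:7]1`. As drawn, from left to right, this step is a retro-Diels-Alder loss of an alkyne from a 7-oxanorbornadiene to a furan. Nothing gets joined here between atoms that start apart. Two bonds break, C8-C3 and C7-C5, and those two cuts split the molecule in two. The rest is bookkeeping of bond order among atoms that stay bonded to each other.

Walk through the reactant. It is a bicycle: a six-membered carbon ring C8, C3, C5, C7, C4, C2, with one oxygen bridging C8 and C7. That bridge divides it into two five-membered rings, each holding the oxygen. One runs through C3 and C5, the other through C2 and C4. The ring through C2 and C4 is the one that survives: cut C8-C3 and C7-C5, and the oxygen, C8, C2, C4 and C7 are left as the furan, while C3 and C5 leave as the alkyne.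

Bookkeeping on the furan side: C8-C2 rises to a double bond, C4-C7 rises to a double bond, and C2-C4 drops to a single bond. The one double bond of that ring in the reactant becomes two in the furan. On the other side, C5-C3 rises to a triple bond.

Now what sits at the reacting atoms. C3 bears a pyridine ring, attached through the carbon opposite the ring nitrogen. C5 bears the methyl ester group, attached through its carbonyl carbon. Both groups stay put and end up one on each end of the alkyne. The two breaking bonds differ as drawn: C8-C3 ends at the pyridine-bearing carbon, C7-C5 at the ester-bearing carbon. C8 and C7 are the bridgeheads, each with one hydrogen, the bridging oxygen and two ring carbons. C2 and C4 each carry one hydrogen and no other group. Neither C3 nor C5 carries a hydrogen. In the furan, C8 and C7 are the two carbons next to the oxygen, and C2 and C4 are the two carbons away from it, all four with their hydrogens. Every atom of the reactant ends up in one product or the other.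

How far a bond has come means the share that it has made of its change in Wiberg bond order between the path's two ends; energies are electronic, at B3LYP-D3(BJ)/def2-SVP, in the gas phase, counted from the minimum at the reactant end of the path. 35.6 kcal/mol up to the saddle point, +12.3 kcal/mol from end to end of the path. The saddle point in numbers: C8-C3 2.31 Å (bond order 0.32) and C7-C5 2.11 Å (bond order 0.38). There the two breaking bonds have come 63% of their way on the mean; in its class, 90 steps computed alike, the median is 60% and eight of ten lie between 59% and 62%: this step lies at the upper edge of that span, within a point of its end. These steps split at their median reaction energy, +11.2 kcal/mol: the less uphill half has its saddle points at a median of 60%, the other half at 61%: within a point of each other: in this class the two halves do not part; this step is of the more uphill half. Three classes, computed alike and ordered by their median reaction energies, each with that median and, behind it, the median of how far the bonds have come at its saddle points: 57 steps of the kind a 1,3-dipolar cycloaddition of an azomethine imine to an alkyne: -58.7 kcal/mol, 24%; 162 steps of the kind a [3,3]-sigmatropic rearrangement of an allylic cyanate or thiocyanate to an isocyanate or isothiocyanate: -29.8 kcal/mol, 38%; this step's own class, 90 steps: +11.2 kcal/mol, 60%. A next step of this step's class has 2 points to allow for around the class's median: eight of ten or more of its steps keep within that.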